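`N[CH:2]=[CH2:9].C=[C:3]=[CH:4][CH2:1]O`

Start with the groups you can read off the drawing: an amino group sits on C2 of an alkene, and a hydroxyl group sits on C1, the carbon next to the allene unit of the other molecule: `N[CH:2]=[CH2:9].C=[C:3]=[CH:4][CH2:1]O>>C=[C:3](/[CH:4]=[CH:1]\O)[CH:2](N)[CH3:9]`. What changes in this step is this: a carbon-carbon bond forms, a carbon-hydrogen bond forms, a carbon-hydrogen bond breaks, a carbon-carbon single bond becomes a double bond and two carbon-carbon double bonds become single bonds; the class of this step holds steps that start from two molecules, taken from a public data set and computed anew, that share one pattern of such changes with it. In the steps of one class the same bonds change and the same ones share an atom; the members have at most 10 non-hydrogen atoms.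

What are these two molecules? One is an enamine whose double bond runs from C2 to C9, a methylene end. The other is an allene alcohol: C3 is the central allene carbon, double-bonded to a methylene end and to C4, and C4 bears one hydrogen and is joined to C1, which bears two hydrogens, one of them H1. Which bonds change? C1-H1 breaks and C9-H1 forms, while C2-C3 forms and joins the two molecules. C2-C9 drops to a single bond, C3-C4 drops to a single bond, and C1-C4 rises to a double bond. At the saddle point the reacting atoms form a ring of six atoms. What is new in the product? C2 now bears C3 and a methyl group, which is C9 with the former H1 on it, and the hydroxyl group stands on the new double bond as an enol.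

Barriers from the separated molecules, in electronic energy, in the gas phase, on geometries optimised at B3LYP-D3(BJ)/def2-SVP. This step's barrier is 34.0 kcal/mol at M06-2X/def2-TZVP and 35.2 kcal/mol at ωB97M-V/def2-TZVP: it moves by +1.2 kcal/mol. Eight of ten of the 41 steps of its class computed alike show a move between +0.5 kcal/mol and +1.5 kcal/mol, with a median of +1.1 kcal/mol: this step lies inside that span. For a next step of this class computed alike, add the class's median to its barrier at M06-2X/def2-TZVP and allow 0.6 kcal/mol either way for the barrier at ωB97M-V/def2-TZVP: the sum lay that near in eight of ten or more of the steps counted. This step's own barriers, 34.0 kcal/mol at M06-2X/def2-TZVP and 35.2 kcal/mol at ωB97M-V/def2-TZVP, differ by 1.2 kcal/mol; the class's median added gives a sum of 35.1 kcal/mol, 0.1 kcal/mol away: within the allowance. This step is itself among the 41 steps counted.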